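`CC/[CH:9]=[S+:7]/[O-:6].CC(=O)[C:4]#[CH:8]`

Two bonds have to be made, C9-C4 and O6-C8, in the reaction on the board: `CC/[CH:9]=[S+:7]/[O-:6].CC(=O)[C:4]#[CH:8]>>CC[C@@H:9]1[S:7][O:6][CH:8]=[C:4]1C(C)=O`. The step drawn here, read from left to right, is a 1,3-dipolar cycloaddition of a sulfine (a thiocarbonyl oxide) to an alkyne.

Let us read the left side atom by atom. In `CC/[CH:9]=[S+:7]/[O-:6]`, C9 carries the ethyl group and one hydrogen, and it is double-bonded to S7. S7 bears a formal positive charge and is bonded to O6, which bears a formal negative charge. So C9, S7 and O6 form a chain of three atoms, and its two ends are C9 and O6.

Now the partner. In `CC(=O)[C:4]#[CH:8]`, C4 carries the acetyl group, C8 carries one hydrogen, and the two are joined by a triple bond. The new bond from C9 goes to C4, the carbon with the acetyl group. The new bond from O6 goes to C8, the carbon with the hydrogen.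

On the right stands `CC[C@@H:9]1[S:7][O:6][CH:8]=[C:4]1C(C)=O`, a five-membered ring that runs C9, S7, O6, C8, C4 and back to C9. The ethyl group now sits on ring atom C9 and the acetyl group on ring atom C4. C9-S7 drops to a single bond, C4-C8 drops to a double bond, and the formal charges on S7 and O6 are gone. Of the drawn bonds, none breaks outright.

We now walk the path from the left side to the right, and we put our questions as we reach them. We begin by fixing our terms: the level is B3LYP-D3(BJ)/def2-SVP in the gas phase and the energies are given in electronic energy, unless something else is named; a barrier is counted from the complex of the two partners. The charges are IAO charges and the bond orders are of Wiberg's kind, in the IAO basis.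

Our eyes stay on two pairs of atoms, C9 with C4 and O6 with C8. In the calculation, 24% into the stretch of the path in which the bonds change, the electronic energy at B3LYP-D3(BJ)/def2-SVP in the gas phase stands at 13.6 kcal/mol above the complex of the two partners; C9-C4 is 2.50 Å long (bond order 0.16), O6-C8 is 2.01 Å long (0.31).

Where does the transition state lie? The transition state comes at 32% of the stretch of the path in which the bonds change.

How far have the two forming bonds come at that point? The two forming bonds have made 31% of their change in bond order at the transition state, on average: by that measure (under 40% early, over 60% late) it is early; where it lies on the way, in per cent of the stretch, is another measure.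

And how high is the barrier? We find a barrier in electronic energy above the complex of the two partners at B3LYP-D3(BJ)/def2-SVP in the gas phase that comes to 14.6 kcal/mol. Beside it stands a barrier in electronic energy above the complex of the two partners at ωB97M-V/def2-TZVP//B3LYP-D3(BJ)/def2-SVP in the gas phase that comes to 22.0 kcal/mol.

The path has a single stage.

Back now to our two pairs, C9 with C4 and O6 with C8. 50% into the stretch of the path in which the bonds change, the electronic energy at B3LYP-D3(BJ)/def2-SVP in the gas phase stands at 3.1 kcal/mol above the complex of the two partners; C9-C4 is 2.20 Å long (bond order 0.55), O6-C8 is 1.58 Å long (0.83). The point at 50% of that stretch is not the path's end: its energy stands 67.2 kcal/mol above the minimum at the product end of the path. The step comes out with a reaction energy in electronic energy between the minima at the two ends of the path at B3LYP-D3(BJ)/def2-SVP in the gas phase that comes to -64.1 kcal/mol. A basis as small as def2-SVP describes oxidised sulfur poorly. On the same geometries the more reliable ωB97M-V/def2-TZVP gives this step a reaction energy of -53.6 kcal/mol.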